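The forecaster could see the drawn structures, the list of bonds that change, and the level and medium of the calculation; it could see no energy, no length and no bond order. The reaction is `[H]/N=[C:8]1\[C:1](O)([CH3:2])[C:7]1(C)C>>[H]/N=[C:8](/[C:1](O)=[C:7](C)C)[CH3:2]`. In the reactant `[H]/N=[C:8]1/[C:7](C)(C)[C:1]1([CH3:2])O` three carbon atoms form a ring: C8, which carries the imine nitrogen, C1, which carries the hydroxyl group and the methyl carbon C2, and C7, which carries two methyl groups. In the product `[H]/N=[C:8](\[CH3:2])[C:1](O)=[C:7](C)C` there is no ring. Between the two drawings C8-C7 breaks, C2-C1 breaks and C2-C8 forms, and C1-C7 rises to a double bond. The methyl group thus stands on C1 on one side and on C8 on the other, and the four reacting atoms form a ring of four at the saddle point.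

From these drawings the forecaster reasoned that opening the small ring and gaining a conjugated product should make the product the more stable side. It reasoned that the oxygen on C1 would support the electron demand there, and that the imine carbon would take up the methyl group much as a carbonyl carbon would. The forecaster judged methyl to be a poor migrating group, so that the barrier should not be small. It expected the ring bond to be the most advanced in breaking and clearly stretched, while the bond from the methyl carbon to C1 should be only moderately lengthened in a bridging arrangement. The forecaster concluded that the transition state would be central.

The geometry comes first. The saddle point shows lengths of 1.97 Å for C2-C1 and 2.44 Å for C8-C7 and 2.03 Å for C2-C8 at the transition state. On the two breaking bonds: C2-C1 at the transition state, 1.97 Å, is shorter than C8-C7, 2.44 Å. How far each bond has changed needs a definition: the charges are IAO charges and the bond orders are of Wiberg's kind, in the IAO basis, at B3LYP-D3(BJ)/def2-SVP on the data set's geometries. The ring bond appears as C8-C7 with a bond order of 0.23 at the transition state, and the double bond in the making as C1-C7 with a bond order of 1.23. On the shares of change: C8-C7 has made 78% of its change in bond order, C2-C1 has made 57% of its change in bond order, and C2-C8 has made 39% of its change in bond order. Set against the bond from the methyl carbon to C1, C8-C7 is further along than C2-C1 at the transition state. Over all three, on average the three forming and breaking bonds stand at 58% of their change in bond order at the transition state. The charges at the two ends of the opened ring bond are given as C8 with a charge of 0.20 e and C7 with a charge of -0.22 e.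

For the energies a convention is needed: the level is B3LYP-D3/TZVP in the gas phase and the energies are given in electronic energy, unless something else is named; a barrier is counted from the reactant as the data set optimised it on its own. The energies are the RGD1 data set's own, at B3LYP-D3/TZVP; the set assigned the saddle point to this reaction with a trained classifier and reports no path followed from it at a DFT level; bond orders and charges are ours, at B3LYP-D3(BJ)/def2-SVP on the data set's geometries. The data set lists this step in the opposite direction: the side told here as the reactant is the one that it lists as the product, and the barrier told here is counted from the data set's own energies of the saddle point and of that side. The calculation gives a barrier of 74.6 kcal/mol in electronic energy at B3LYP-D3/TZVP in the gas phase (above the reactant as the data set optimised it on its own). Between the two sides it gives a -25.6 kcal/mol reaction energy in electronic energy at B3LYP-D3/TZVP in the gas phase (between the molecules of the two sides, each as the data set optimised it on its own). For the back reaction it gives a 100.3 kcal/mol reverse barrier in electronic energy at B3LYP-D3/TZVP in the gas phase (above the product as the data set optimised it on its own).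

The verdicts can now be taken item by item. On the bond from the methyl carbon to C1: the blind forecast of 1.95 Å for C2-C1 at the transition state came out 0.02 Å too short, which counts as a hit. On the ring bond: the forecast of 2.25 Å for C8-C7 came out 0.19 Å too short. On the position of the saddle point: the blind forecast that the transition state would be central holds: the transition state is central. On the height of the barrier: the blind forecast of 42.0 kcal/mol for the barrier in electronic energy at B3LYP-D3/TZVP in the gas phase (above the reactant as the data set optimised it on its own) came out 32.6 kcal/mol too low.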